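`CC(=O)c1cccc[c:4]1-[c:8]1[n:1][o:3][c:2](=O)[o:7]1>>CC(=O)c1cccc[c:4]1[N:1]=[C:8]=[O:7].O=[C:2]=[O:3]`

`O=[c:2]1[o:3][n:1][c:8](-[c:4]2ccccc2Cc2ccccc2)[o:7]1>>O=[C:2]=[O:3].c1ccc(Cc2cccc[c:4]2[N:1]=[C:8]=[O:7])cc1`

Read from left to right, both reactions drawn here are of one class: each is a loss of carbon dioxide from a dioxazolone to an isocyanate (the Lossen type).

Both reactions start from a five-membered dioxazolone ring that carries a benzene ring. The dioxazolone runs C8, N1, O3, C2, O7 and back to C8, with a carbonyl oxygen on C2, and C8 is joined to C4 of the benzene ring. The same bonds change in both. C4-C8 breaks and C4-N1 forms, so the benzene ring moves from carbon to nitrogen. N1-O3 breaks and C2-O7 breaks, so the dioxazolone splits into two fragments: N1, C8 and O7 on one side, C2 and O3 with the carbonyl oxygen on the other. C8-O7 rises to a double bond, and O3-C2 rises to a double bond.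

The one thing that differs is a group on the benzene ring. In the acetyl member it is an acetyl group, a ketone carbonyl joined to the ring through its carbon. In the benzyl member it is a benzyl group, a methylene carrying a second benzene ring. In each case the group sits on the ring carbon next to C4, the atom that trades C8 for N1, and its own bonds stay as drawn.

What comes out is carbon dioxide, built from C2, O3 and the carbonyl oxygen, and an aryl isocyanate in which C4 carries N1, with N1, C8 and O7 in a row. The acetyl member gives the isocyanate with the acetyl group beside it, the benzyl member the isocyanate with the benzyl group beside it.

Either member's barrier starts from the reactant at its lowest located minimum; no lower barrier is named where the two lie within 1.0 kcal/mol; both kinds of energy are asked on one set of geometries, optimised at B3LYP-D3(BJ)/def2-SVP, with the harmonic frequencies from there; every barrier below is computed at B3LYP-D3(BJ)/def2-SVP in the gas phase; the zero-point-corrected energy is the electronic energy plus the zero-point energy of the harmonic vibrations. For the acetyl member the barrier in electronic energy is 39.6 kcal/mol, for the benzyl member it is 38.3 kcal/mol: the two lie 1.3 kcal/mol apart, and the benzyl member has the lower barrier. In the zero-point-corrected energy the barrier is 36.4 kcal/mol for the acetyl member and 35.1 kcal/mol for the benzyl member; the benzyl member's is the lower by 1.3 kcal/mol. Going from electronic energy to the zero-point-corrected energy, the barrier of the acetyl member moves by -3.2 kcal/mol, that of the benzyl member by -3.2 kcal/mol: taken as the benzyl member's barrier less the acetyl member's, the gap is -1.3 kcal/mol before the change and after, no move to the tenth. Over 269 counted pairs, made of 190 reactions of this class, the same change of the kind of energy moves a barrier by 3.2 kcal/mol in the median and a pair's gap by 0.1 kcal/mol, sizes without sign; eight of ten gaps move by 0.1 kcal/mol or less; where the gap is called in electronic energy, in 63 pairs, the order holds in the zero-point-corrected energy in 55, turns in none and is too close to call in 8; this pair is among those counted. Should a further pair of this class come up, what the gap is in electronic energy serves as the estimate in the zero-point-corrected energy, and 0.1 kcal/mol is what eight of ten keep within; a single barrier is another matter: its median move, 3.2 kcal/mol, is at least twice the gap's, 0.1 kcal/mol; how true the harmonic treatment is lies outside these numbers. This pair's own move of the gap, 0.0 kcal/mol, lies within the 0.1 kcal/mol of eight in ten; the pair's order holds: the benzyl member has the lower barrier in electronic energy and in the zero-point-corrected energy.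

How often such an estimate holds was counted on some computed cases of the class; for further cases it may hold less often.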